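`Br[C:4]([CH:7]=[CH2:1])=[CH2:2].C/[N:3]=[CH:9]/C1CCC1`

Let us start with what the drawing gives us. We have a chain of four carbons, C2, C4, C7 and C1, with a bromine on C4, an inner carbon of the chain next to the methylene end C2. C1 is the other methylene end, joined to C7. The second molecule has a carbon-nitrogen double bond: N3 carries a methyl group, and C9 carries a cyclobutyl group. On the board, the step is `Br[C:4]([CH:7]=[CH2:1])=[CH2:2].C/[N:3]=[CH:9]/C1CCC1>>C[N:3]1[CH2:2][C:4](Br)=[CH:7][CH2:1][C@@H:9]1C1CCC1`.

As drawn, from left to right, this step is a hetero-Diels-Alder reaction of a diene with a heterodienophile.

Two bonds form, C1-C9 and C2-N3. C7-C4 rises to a double bond, while C1-C7, C4-C2 and C9-N3 each drop to a single bond. The bromine stays on C4, and the product holds a ring of six atoms: N3, C2, C4, C7, C1 and C9.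

We take the saddle point and the minima on both sides as optimised at B3LYP-D3(BJ)/def2-SVP. The transition state is endo, with the reacting atoms in a ring of six atoms. How high does this saddle point stand? And what number does each of the other levels put on it?

Let us fix our terms: unless something else is named, an energy here is an electronic energy at B3LYP-D3(BJ)/def2-SVP in the gas phase and a barrier is counted from the separated molecules. On that footing, we begin with a barrier of 18.7 kcal/mol at B3LYP-D3(BJ)/def2-SVP in the gas phase, in electronic energy, above the separated molecules. A single point on those structures brings a barrier of 20.5 kcal/mol at M06-2X/6-31G(d)//B3LYP-D3(BJ)/def2-SVP in the gas phase, in electronic energy, above the separated molecules. The next single point brings a barrier of 24.5 kcal/mol at ωB97M-V/def2-TZVP//B3LYP-D3(BJ)/def2-SVP in the gas phase, in electronic energy, above the separated molecules.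

Now the two ends of the step. First comes a reaction energy of -34.9 kcal/mol at B3LYP-D3(BJ)/def2-SVP in the gas phase, in electronic energy, between the separate, relaxed molecules of the two sides. The calculation then has a reaction energy of -40.4 kcal/mol at M06-2X/6-31G(d)//B3LYP-D3(BJ)/def2-SVP in the gas phase, in electronic energy, between the separate, relaxed molecules of the two sides. For the remaining level, we write down a reaction energy of -35.1 kcal/mol at ωB97M-V/def2-TZVP//B3LYP-D3(BJ)/def2-SVP in the gas phase, in electronic energy, between the separate, relaxed molecules of the two sides.

Back to the saddle point, and to how far each number lies from the one we began with. Going from B3LYP-D3(BJ)/def2-SVP to M06-2X/6-31G(d)//B3LYP-D3(BJ)/def2-SVP, in electronic energy in the gas phase, raises the barrier, counted from the separated molecules, by 1.8 kcal/mol. Next, going from B3LYP-D3(BJ)/def2-SVP to ωB97M-V/def2-TZVP//B3LYP-D3(BJ)/def2-SVP, in electronic energy in the gas phase, raises the barrier, counted from the separated molecules, by 5.8 kcal/mol.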